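`C[Si](C)(C)Oc1cc[n:6][c:9]([N:3]=[N+:8]=[N-:7])c1`

Start with the azide: it sits on C9, and C9 is the ring carbon directly bonded to the ring nitrogen N6. The azide chain runs N3, N8, N7, with N3 bonded to C9 and N7 at the free end. The trimethylsilyloxy group also stands on the ring, on the carbon opposite N6, with one ring carbon between it and C9. As drawn, the azide carries a formal plus on N8 and a formal minus on N7. So the free end of the chain and the ring nitrogen are the two atoms to watch.

The step as drawn: `C[Si](C)(C)Oc1cc[n:6][c:9]([N:3]=[N+:8]=[N-:7])c1>>C[Si](C)(C)Oc1cc[n:6]2[c:9](c1)[n:3][n:8][n:7]2`

As drawn, from left to right, this step is an azide-tetrazole ring closure.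

The new bond is N6-N7: it forms between the free end of the azide chain and the ring nitrogen. The product has a five-membered ring fused to the six-membered ring. It carries no formal charges, and the chain N3, N8, N7 is now part of the new ring. The trimethylsilyloxy group stays where it was, and nothing leaves the molecule.

The saddle point and the minima on both sides were optimised at B3LYP-D3(BJ)/def2-SVP, and every other level here is a single point on those geometries. Three things are open. How high is the barrier at each level? What does going to each other level do to the number from the geometry's own level? On which side of zero does the reaction energy land at each level?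

Barriers are counted from the reactant at its lowest located minimum; unless something else is named they are given in electronic energy, in the gas phase, at B3LYP-D3(BJ)/def2-SVP.

Shifts go in my notes ahead of the barriers, and the dispersion term comes up to start with. At B3LYP-D3(BJ)/def2-SVP, in electronic energy, the D3(BJ) dispersion term moves the barrier, counted from the reactant at its lowest located minimum, by 0.7 kcal/mol, which counts as about the same.

The four remaining levels come in two pairs, each pair sharing one name. In the opening pair, set against B3LYP-D3(BJ)/def2-SVP, M06-2X/6-31G(d)//B3LYP-D3(BJ)/def2-SVP moves the barrier, counted from the reactant at its lowest located minimum, by 0.7 kcal/mol, which counts as about the same, both in electronic energy in the gas phase. For the other level of that pair, set against B3LYP-D3(BJ)/def2-SVP, M06-2X/def2-TZVP//B3LYP-D3(BJ)/def2-SVP raises the barrier, counted from the reactant at its lowest located minimum, by 3.1 kcal/mol, both in electronic energy in the gas phase. In the second pair, set against B3LYP-D3(BJ)/def2-SVP, ωB97X-D/6-311+G(d,p)//B3LYP-D3(BJ)/def2-SVP moves the barrier, counted from the reactant at its lowest located minimum, by 0.5 kcal/mol, which counts as about the same, both in electronic energy in the gas phase. And for the other level of this pair, set against B3LYP-D3(BJ)/def2-SVP, ωB97X-D/def2-TZVP//B3LYP-D3(BJ)/def2-SVP raises the barrier, counted from the reactant at its lowest located minimum, by 1.4 kcal/mol, both in electronic energy in the gas phase.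

Now the barriers themselves, in the same order of levels, with the geometry's own level at the head. The barrier in electronic energy above the reactant at its lowest located minimum in the gas phase, always with the saddle point and the minima on both sides as optimised at B3LYP-D3(BJ)/def2-SVP, comes to 20.1 kcal/mol at B3LYP-D3(BJ)/def2-SVP, 20.8 kcal/mol at B3LYP/def2-SVP, 20.9 kcal/mol at M06-2X/6-31G(d), 23.2 kcal/mol at M06-2X/def2-TZVP, 20.6 kcal/mol at ωB97X-D/6-311+G(d,p) and 21.5 kcal/mol at ωB97X-D/def2-TZVP.

Last come the reaction energies, in that order again. The geometry's own level carries a 1.5 kcal/mol reaction energy in electronic energy between the separate, relaxed molecules of the two sides at B3LYP-D3(BJ)/def2-SVP in the gas phase. Beside it stands a 2.2 kcal/mol reaction energy in electronic energy between the separate, relaxed molecules of the two sides at B3LYP/def2-SVP//B3LYP-D3(BJ)/def2-SVP in the gas phase. The opening pair gives a -4.6 kcal/mol reaction energy in electronic energy between the separate, relaxed molecules of the two sides at M06-2X/6-31G(d)//B3LYP-D3(BJ)/def2-SVP in the gas phase and a -1.7 kcal/mol reaction energy in electronic energy between the separate, relaxed molecules of the two sides at M06-2X/def2-TZVP//B3LYP-D3(BJ)/def2-SVP in the gas phase. The second pair gives a -3.0 kcal/mol reaction energy in electronic energy between the separate, relaxed molecules of the two sides at ωB97X-D/6-311+G(d,p)//B3LYP-D3(BJ)/def2-SVP in the gas phase and a -2.7 kcal/mol reaction energy in electronic energy between the separate, relaxed molecules of the two sides at ωB97X-D/def2-TZVP//B3LYP-D3(BJ)/def2-SVP in the gas phase.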